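How high is the climb when the sulfur end and the carbon end of this small molecule close onto an alkene, and how much bonding is in place at the top?

Start from the drawing: `c1ccc([C:7]#[N+:2][S-:8])cc1.CNC(=O)[CH:4]=[CH2:9]>>CNC(=O)[C@H:4]1[S:8][N:2]=[C:7](c2ccccc2)[CH2:9]1`. As drawn, from left to right, this step is a 1,3-dipolar cycloaddition of a nitrile sulfide to an alkene. Partner A is `[S-:8][N+:2]#[C:7]c1ccccc1`, which bears N2, C7 and S8, and partner B is `[CH2:9]=[CH:4]C(=O)NC`, which bears C4 and C9.

Now what has to change. Two bonds form: C7-C9 and S8-C4. C9-C4 drops to a single bond. C7-N2 is drawn triple on the left and double in the ring on the right. S8 stays on N2, and the three atoms of partner A end up linked to the two carbons of partner B in one ring.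

Next, what sits on the reacting atoms. C7 carries the phenyl ring. C4 carries the methylamide group, with the carbonyl carbon bonded straight to it. C9 bears no substituent: it is the bare methylene end of the alkene. The new bonds therefore tie the phenyl-bearing carbon to that methylene end, and the sulfur to the carbon with the amide.

That leaves the open questions. How long are the new bonds at the saddle point? How far has each come? Which partner hands over electrons? What does it cost to bend each partner into shape?

The saddle point has lengths of 2.23 Å for C7-C9 and 2.81 Å for S8-C4 at the transition state. The finished ring has C7-C9 at 1.52 Å at the product end of the path and S8-C4 at 1.85 Å.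

Bond orders measure how far each bond has come, and here the bond orders are of Wiberg's kind, in the IAO basis and the charges are IAO charges, at B3LYP-D3(BJ)/def2-SVP. The two new bonds stand at a C7-C9 bond order of 0.29 at the transition state and an S8-C4 bond order of 0.21. The two multiple bonds of the partners stand at a C7-N2 bond order of 2.12 and a C9-C4 bond order of 1.64. The two forming bonds have made 25% of their change in bond order on average, and the transition state is early. As for the path, along the path the bonds change in one stage, with a synchronicity of 0.85 at the transition state.

Which way does charge go? Partner A has given up 0.06 e of charge at the transition state. Among the frontier orbitals, the gap from the HOMO of partner A to the LUMO of partner B at B3LYP-D3(BJ)/def2-SVP, 4.7 eV, is smaller than the gap from the HOMO of partner B to the LUMO of partner A at B3LYP-D3(BJ)/def2-SVP, 5.0 eV.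

Now the climb itself. Unless something else is named, barriers are counted from the separated molecules and given in electronic energy, in the gas phase, at ωB97M-V/def2-TZVP//B3LYP-D3(BJ)/def2-SVP. The calculation gives a 6.0 kcal/mol barrier in electronic energy above the separated molecules at ωB97M-V/def2-TZVP//B3LYP-D3(BJ)/def2-SVP in the gas phase.

What does the bending cost each partner? The electronic distortion energy of partner A at B3LYP-D3(BJ)/def2-SVP in the gas phase, 13.0 kcal/mol, is larger than that of partner B, 3.6 kcal/mol. The two bent partners then meet with an electronic interaction energy of -15.3 kcal/mol between the two distorted partners at the transition state at B3LYP-D3(BJ)/def2-SVP in the gas phase.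

Where does the step end? Going from the two molecules to the ring comes with a reaction energy that comes to -53.6 kcal/mol in electronic energy between the separate, relaxed molecules of the two sides at ωB97M-V/def2-TZVP//B3LYP-D3(BJ)/def2-SVP in the gas phase.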